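The bonds to make and break in `Fc1ccccc1[C:6]1([C:7](=[O:2])[N-:9][Br:5])CCC1>>Fc1ccccc1[C:6]1([N:9]=[C:7]=[O:2])CCC1.[Br-:5]` are three. C6-N9 forms, C6-C7 breaks and N9-Br5 breaks. As drawn, from left to right, this step is a Hofmann rearrangement of an N-haloamide anion to an isocyanate and a halide ion. In the same step C7-N9 rises to a double bond.

The starting anion carries a four-membered carbon ring. C6 is the ring carbon that also bears the fluorophenyl group and C7, so the group that has to move from C7 to N9 is this whole substituted ring carbon. The formal negative charge sits on N9, which also holds the bromine, and C7 is the carbonyl carbon with O2 on it. On the product side, N9 sits between C6 and C7, and Br5 stands alone as the ion.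

Does the bromine leave on its own and give a separate intermediate, or does the ring carbon shift while the bromine goes? The path runs in one stage. Which bonds move ahead of the others, and how far has each come at the top of the path? For that question, by bond order is meant the Wiberg bond order in the IAO basis, by charge the IAO charge, at B3LYP-D3(BJ)/ma-def2-SVP (with p functions on hydrogen).

The optimised structure at the top has C6-N9 at 2.22 Å and C6-C7 at 1.82 Å and N9-Br5 at 2.52 Å at the transition state. The starting anion has C6-C7 at 1.57 Å at the reactant end of the path and N9-Br5 at 1.96 Å. Along the path N9-Br5 changes before C6-N9, and along the path C6-C7 changes before C6-N9. In bond order, N9-Br5 has made 62% of its change in bond order at the transition state, C6-C7 has made 44% of its change in bond order and C6-N9 has made 20% of its change in bond order. This is a central transition state, and the three forming and breaking bonds have made 42% of their change in bond order on average at the transition state.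

Where does the negative charge go as the bromine departs? On the bromine, the path has Br5 with a charge of -0.10 e at the reactant end of the path and then Br5 with a charge of -0.66 e at the transition state. On the nitrogen, it has N9 with a charge of -0.57 e at the reactant end of the path and then N9 with a charge of -0.38 e at the transition state.

What does all this cost, and where does the step end? Energies are given in electronic energy at ωB97M-V/def2-TZVP//B3LYP-D3(BJ)/ma-def2-SVP (with p functions on hydrogen) in a conductor-like polarizable continuum model of water and a barrier is counted from the minimum at the reactant end of the path, unless something else is named; the geometries were optimised in that medium too. The calculation puts the step at a barrier that comes to 19.5 kcal/mol above the minimum at the reactant end of the path, in electronic energy at ωB97M-V/def2-TZVP//B3LYP-D3(BJ)/ma-def2-SVP (with p functions on hydrogen) in a conductor-like polarizable continuum model of water. The step closes with a reaction energy that comes to -41.5 kcal/mol between the minima at the two ends of the path, in electronic energy at ωB97M-V/def2-TZVP//B3LYP-D3(BJ)/ma-def2-SVP (with p functions on hydrogen) in a conductor-like polarizable continuum model of water.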